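`CC[N-:1]/[N+:8](C)=[N:3]/C.O=[N+]([O-])[CH:9]=[CH2:7]`

The ring to look at has five atoms, N1, N8 and N3 from one partner and C9 and C7 from the other, and it is the ring of the reacting atoms at the saddle point of this step: `CC[N-:1]/[N+:8](C)=[N:3]/C.O=[N+]([O-])[CH:9]=[CH2:7]>>CC[N:1]1[N:8](C)[N:3](C)[C@H:9]([N+](=O)[O-])[CH2:7]1`. As drawn, from left to right, this step is a 1,3-dipolar cycloaddition of an azimine to an alkene.

Reading the drawing as a bench chemist does, N1 carries the ethyl group and the formal negative charge, N8 carries a methyl group and the formal positive charge, and N3 carries a methyl group and a double bond to N8. C9 bears the nitro group and C7 is the methylene end, with a double bond between them. N3-C9 is one new bond and N1-C7 is the other, so the two ends of the nitrogen chain close onto the two alkene carbons. In the same step, N3-N8 drops to a single bond and C9-C7 drops to a single bond. The drawn product holds a five-membered ring of three nitrogens and two carbons. The transition state here is the exo one.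

The saddle point and the minima on both sides were optimised at B3LYP-D3(BJ)/def2-SVP, and each further level is a single point on those geometries. How high is the barrier, and how far does the number differ from level to level? Unless something else is named, an energy here is an electronic energy at B3LYP-D3(BJ)/def2-SVP in the gas phase and a barrier is counted from the separated molecules.

On that footing the step has a 3.6 kcal/mol barrier at B3LYP-D3(BJ)/def2-SVP in the gas phase, in electronic energy, above the separated molecules. From reactants to product, the calculation arrives at a reaction energy of -37.9 kcal/mol at B3LYP-D3(BJ)/def2-SVP in the gas phase, in electronic energy, between the separate, relaxed molecules of the two sides.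

The next level changes the basis set alone. The step now shows a 9.4 kcal/mol barrier at B3LYP-D3(BJ)/def2-TZVP//B3LYP-D3(BJ)/def2-SVP in the gas phase, in electronic energy, above the separated molecules. Reactants to product now come to a reaction energy of -28.7 kcal/mol at B3LYP-D3(BJ)/def2-TZVP//B3LYP-D3(BJ)/def2-SVP in the gas phase, in electronic energy, between the separate, relaxed molecules of the two sides. Set against B3LYP-D3(BJ)/def2-SVP, B3LYP-D3(BJ)/def2-TZVP//B3LYP-D3(BJ)/def2-SVP raises the barrier, counted from the separated molecules, by 5.8 kcal/mol; both barriers are in electronic energy in the gas phase.

The last level brings another functional and another basis set. With it the step shows an 8.9 kcal/mol barrier at ωB97X-D/6-311+G(d,p)//B3LYP-D3(BJ)/def2-SVP in the gas phase, in electronic energy, above the separated molecules. For reactants to product it gives a reaction energy of -40.3 kcal/mol at ωB97X-D/6-311+G(d,p)//B3LYP-D3(BJ)/def2-SVP in the gas phase, in electronic energy, between the separate, relaxed molecules of the two sides. Set against B3LYP-D3(BJ)/def2-SVP, ωB97X-D/6-311+G(d,p)//B3LYP-D3(BJ)/def2-SVP raises the barrier, counted from the separated molecules, by 5.3 kcal/mol; both barriers are in electronic energy in the gas phase.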